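Which bonds have to be made, and which broken, in `CC(=O)O/[CH:8]=[CH:3]/[CH:5]=[CH2:2].CN(C)C(=O)[C:9]#[CH:4]>>CC(=O)O[C@@H:8]1[CH:3]=[CH:5][CH2:2][CH:4]=[C:9]1C(=O)N(C)C`? As drawn, from left to right, this step is a Diels-Alder reaction with an alkyne as the dienophile. Turning an acyl group about its bond to the alkyne carbon can give more than one saddle point, and only one of them is given here, so its barrier is not shown to be the lowest; a check of eight reactions of amide, aldehyde, trifluoromethyl ketone and diester alkynes (b3lyp-d3bj with def2-svp, up to five starts each) found two to four, the two lowest about the same in height on six, close on two.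

Back to your question. Two bonds form, C2-C4 and C8-C9, and each joins one molecule to the other. What has to be broken are pi bonds: C2-C5 drops to a single bond, C3-C8 drops to a single bond, and C4-C9, a triple bond in the alkyne, becomes a double bond. C5-C3 rises to a double bond.

What are the two molecules? The diene is `CC(=O)O/[CH:8]=[CH:3]/[CH:5]=[CH2:2]`, a four-carbon chain running C8, C3, C5, C2. C8 is one end of that chain and carries an acetoxy group through its oxygen, along with one hydrogen. C2 is the other end, a methylene. The alkyne is `CN(C)C(=O)[C:9]#[CH:4]`. C4 is its terminal carbon and carries a hydrogen, while C9 carries the carbonyl carbon of a dimethylamide group.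

Which end meets which? The methylene end C2 meets the hydrogen-bearing C4, and the acetoxy-bearing C8 meets the amide-bearing C9.

And what is new in the product, `CC(=O)O[C@@H:8]1[CH:3]=[CH:5][CH2:2][CH:4]=[C:9]1C(=O)N(C)C`? It has a six-membered ring, and the acetoxy and dimethylamide groups stand on neighbouring ring atoms. C8 now bears the acetoxy group, its hydrogen and two ring carbons, and it is drawn as a stereocentre. C2 is now a ring methylene.

The geometries come from B3LYP-D3(BJ)/def2-SVP; the barriers, electronic energies in the gas phase, count from the separated molecules. 8.0 kcal/mol at B3LYP-D3(BJ)/def2-SVP, 12.7 kcal/mol at B3LYP-D3(BJ)/def2-TZVP: this step's barrier moves by +4.7 kcal/mol between the two. In its class 377 steps are computed alike, median move +2.9 kcal/mol; eight of ten moves range from +2.1 kcal/mol to +4.0 kcal/mol: this step lies over the upper end of that span. Take what B3LYP-D3(BJ)/def2-SVP gives for the barrier of a next step computed alike, add the class's median, and the result estimates the B3LYP-D3(BJ)/def2-TZVP barrier within an allowance of 1.1 kcal/mol: of the steps counted, eight of ten or more bear that out. Two distances for this step: 4.7 kcal/mol between its barriers at B3LYP-D3(BJ)/def2-SVP and at B3LYP-D3(BJ)/def2-TZVP as they stand, 1.8 kcal/mol once the median is added (10.9 kcal/mol): the latter is outside the allowance. This step is itself among the 377 steps counted.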